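`F[C:6]F.C[C:8](Cl)=[CH2:7]`

What changes in this ring-forming addition when the chloro group on C8 is replaced by a methyl group?

Start with what stays the same. In both reactions, a carbon bearing two fluorines, C6, meets an alkene. One end of that alkene, C7, is a methylene end. The other end, C8, carries a methyl group in both partners. Two bonds form, C6-C7 and C6-C8, and C7-C8 drops to a single bond. Each product holds a three-membered ring.

Here are the two reactions as drawn. The chloro member is `F[C:6]F.C[C:8](Cl)=[CH2:7]>>C[C@@:8]1(Cl)[C:6](F)(F)[CH2:7]1`, and the methyl member is `F[C:6]F.C[C:8](C)=[CH2:7]>>C[C:8]1(C)[C:6](F)(F)[CH2:7]1`.

Now compare them atom by atom. Only one thing differs: the second group on C8. It sits directly on a reacting atom, one that takes on a new bond, C6-C8. C7 is its immediate neighbour.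

That leaves three open questions. What happens to the barrier? What do the two new bonds look like at each transition state? Where does each step end?

Take the barrier to begin with, and fix the terms for the energies. The level here is ωB97M-V/def2-TZVP//B3LYP-D3(BJ)/def2-SVP in the gas phase and the kind of energy electronic energy, save where another is named; a barrier is measured from the separated molecules. With those terms in place, we can compare the two members directly. Going from the chloro member to the methyl member lowers the barrier in electronic energy above the separated molecules at ωB97M-V/def2-TZVP//B3LYP-D3(BJ)/def2-SVP in the gas phase by 1.6 kcal/mol, from 7.8 kcal/mol to 6.2 kcal/mol.

Next, go to the saddle points and measure the two new bonds. How long is each one in the chloro member? C6-C7 at the transition state of the chloro member, 1.98 Å, is shorter than C6-C8, 2.60 Å. And in the methyl member, with its changed group on C8? C6-C7 at the transition state of the methyl member, 1.98 Å, is shorter than C6-C8, 2.58 Å.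

To ask how far each bond has come, we need one more definition. Bond orders are Wiberg bond orders in the IAO basis, at B3LYP-D3(BJ)/def2-SVP. Placing the two structures side by side, the two members are about the same in the C6-C7 distance, the C6-C8 distance, the share of its change in bond order that C6-C7 has made and the share of its change in bond order that C6-C8 has made, all at the transition state. As for the position along the path, the transition state is early in both members.

Now follow each path down to its ring. The reaction energy in electronic energy between the separate, relaxed molecules of the two sides at ωB97M-V/def2-TZVP//B3LYP-D3(BJ)/def2-SVP in the gas phase for the chloro member, -46.0 kcal/mol, is higher than that for the methyl member, -50.1 kcal/mol.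

One more pair of numbers remains, for you to set beside the first comparison of barriers: the barrier in electronic energy above the separated molecules at B3LYP-D3(BJ)/def2-SVP in the gas phase for the methyl member, -1.6 kcal/mol, is lower than that for the chloro member, 0.1 kcal/mol.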